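The question is how high the barrier of the step below stands and how long its two changing bonds are at the transition state. A forecaster could see the structures, the bonds that change, the level, the medium and what was asked; it could see no number of the calculation. The step as drawn is `N1(CCC(C)CC1)C[c:4]1cc(cc(CN2CCC(C)CC2)c(=O)[c:5]1[O-:1])CN1CCC(C)CC1.c1c(ccc(F)c1)[CH2:9][Br:8]>>c1c(ccc(F)c1)[CH2:9][O:1][c:5]1c(c(CN2CCC(CC2)C)cc(c[c:4]1CN1CCC(C)CC1)CN1CCC(C)CC1)=O.[Br-:8]`.

The substrate is an anion built on a seven-membered ring. Its O1 bears the negative charge and is bonded to C5. C4 is a neighbour of C5 and carries one of the three methylpiperidinylmethyl arms. In the fluorobenzyl bromide, C9 is a methylene carbon between the ring and Br8. O1-C9 forms and C9-Br8 breaks, and bromide is the second product. In kind, the step is a displacement of halide from an alkyl halide by an aryloxide.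

The forecaster pictured a single backside displacement at C9. The forecaster judged O1 to be a weak nucleophile for an oxygen anion because its charge was spread over both oxygens and the ring. That weakness should raise the barrier. The benzylic position should work the other way and lower the cost. The forecaster thought that the arm on C4 would hinder the approach slightly. It reasoned that the attacking oxygen pointed outward, so this penalty should remain modest. The forecaster assumed that a tighter arrangement at the transition state would add some free-energy cost. From these terms the forecaster inferred one figure for the barrier. The forecaster pictured a fairly loose transition state that should be somewhat early to central. From that picture it inferred one length each for O1-C9 and C9-Br8.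

Both geometries and energies were obtained with a neural network potential named OrbMol v2. Numbers mean gas-phase free energy (298 K, 1 atm, low modes after Grimme), measured from the complex of the two partners, unless noted. The step comes out with a barrier that comes to 18.4 kcal/mol. The blind forecast of 14.0 kcal/mol for the barrier was 4.4 kcal/mol too low. The path was traced from one initial conformer.

GFN2-xTB yielded the Wiberg bond orders and the charges. Now the forming bond. In the calculation the new bond has O1-C9 at 1.45 Å at the product end and O1-C9 measuring 2.02 Å in the transition structure. The guess of 2.02 Å for O1-C9 turned out right to the printed digit.

The same saddle point carries an O1-C9 bond order of 0.30. Around C5 the structure shows a C5-O1 bond order of 1.39 and a C4-C5 bond order of 1.33. The three reacting atoms span an angle O1-C9-Br8 of 166° in the transition state. The substrate has given up charge at the saddle point, and the fluorobenzyl bromide has taken up charge at the saddle point.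

The bond to bromine remains. The saddle point gives it a C9-Br8 bond order of 0.45 at the saddle point. The computed structures show C9-Br8 of length 1.98 Å at the path's reactant end and C9-Br8 measuring 2.51 Å in the transition structure. The forecast of 2.35 Å for C9-Br8 lay 0.16 Å too short. The potential mimics ωB97M-V in def2-TZVPD.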